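I start at the reactant end of the path, with the step as drawn: `CO/[C:3](=[N:5]\C)[N-:9][N+:7]#[C:6]c1cc(F)cc(F)c1>>CO[c:3]1[n:5](C)[c:6](-c2cc(F)cc(F)c2)[n:7][n:9]1`. I read the left side atom by atom. C3 carries the methoxy group. C3 is double-bonded to N5, and N5 carries a methyl group. C3 is also single-bonded to N9, which bears the formal negative charge. N9 is bonded to N7, which bears the formal positive charge. N7 is triple-bonded to C6, and C6 carries the phenyl ring with its two fluorine atoms. Read from N5, the chain runs through C3, N9 and N7 to C6. A bond from C6 to N5 closes it, so a ring appears. The product has a five-membered ring. On the right, that ring runs C3, N5, C6, N7, N9 and back to C3. The methoxy group stays on C3, the methyl group stays on N5, and the aryl group stays on C6. Both formal charges are gone on the right.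

As drawn, from left to right, this step is a ring closure of an N-imidoyl nitrile imine to a 4H-1,2,4-triazole.

One bond forms as drawn: C6-N5. I commit to tracking it. Around it, C3-N5 drops to a single bond. N9-C3 gains double-bond character. C6-N7 starts as a triple bond and ends up inside the ring. That is my map of the atoms.

Now I turn to the calculation, and I fix my terms. What follows is electronic energy at B3LYP-D3(BJ)/def2-SVP in the gas phase, with each barrier counted from the minimum at the reactant end of the path, wherever nothing else is named. Bond orders are Wiberg bond orders in the IAO basis and charges are IAO charges.

How far apart are C6 and N5? 2% into the stretch of the path in which the bonds change, the electronic energy at B3LYP-D3(BJ)/def2-SVP in the gas phase stands at 4.8 kcal/mol above the minimum at the reactant end of the path; C6-N5 is 2.62 Å long (bond order 0.10).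

Where does the transition state lie? The transition state lies at 17% of the stretch of the path in which the bonds change.

How high is the climb? The calculation finds a barrier that comes to 5.4 kcal/mol in electronic energy above the minimum at the reactant end of the path at B3LYP-D3(BJ)/def2-SVP in the gas phase. Beside it stands a barrier that comes to 4.7 kcal/mol in electronic energy above the minimum at the reactant end of the path at ωB97M-V/def2-TZVP//B3LYP-D3(BJ)/def2-SVP in the gas phase.

How far has the bond change come at that saddle point? Judged by how far the bond change has come at the transition state, 12% (under 40% early, over 60% late), the transition state is early; the per cent of the stretch says where it lies on the way, which is another measure. Along the path the bonds change in one stage.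

Where on the stretch does C6-N5 reach its midpoint? C6-N5 is half changed at 55% of the stretch of the path in which the bonds change.

I return to C6-N5 and read its length again. 77% into the stretch of the path in which the bonds change, the electronic energy at B3LYP-D3(BJ)/def2-SVP in the gas phase stands at 18.8 kcal/mol below the minimum at the reactant end of the path; C6-N5 is 1.71 Å long (bond order 0.90). From the point at 77% of that stretch the energy has 33.2 kcal/mol yet to fall to the minimum at the product end of the path. The step has a reaction energy of -52.0 kcal/mol in electronic energy between the minima at the two ends of the path at B3LYP-D3(BJ)/def2-SVP in the gas phase. On the same geometries the more reliable ωB97M-V/def2-TZVP gives this step a reaction energy of -59.9 kcal/mol.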